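`CC[N+:2](=[CH2:8])[O-:6].CO[C:9]#[CH:3]`

Let us start with the bonds. Two bonds have to be made: C8-C9 forms and O6-C3 forms. No bond is cut outright. Look at the two molecules to see where these atoms sit. One is `CC[N+:2](=[CH2:8])[O-:6]`: N2 carries an ethyl group, a formal positive charge and a double bond to the methylene carbon C8, and it is singly bonded to O6, which carries the formal negative charge. The other is `CO[C:9]#[CH:3]`: a triple bond between C9, which bears the methoxy group, and C3, which bears a hydrogen.

What do you get when both new bonds are in place? You get `CC[N:2]1[CH2:8][C:9](OC)=[CH:3][O:6]1`. Count the ring as drawn: N2, C8, C9, C3, O6, five atoms. In the drawing, C8-N2 drops to a single bond, and the formal charges on N2 and O6 are gone. The triple bond of the alkyne is drawn as a double bond in the ring, with the methoxy group still on C9. At the transition state the reacting atoms form a ring of five atoms as well.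

Now the open questions. How many stages does the path have? Where on it does the transition state lie? How high is the barrier? And where do the two new bonds stand at the points we stop at?

Two conventions before we walk. For the bonds, bond orders are Wiberg bond orders in the IAO basis. For the energies, what follows is electronic energy at B3LYP-D3(BJ)/def2-SVP in the gas phase wherever nothing else is named, with each barrier counted from the complex of the two partners.

On the number of stages, the path has a single stage.

We enter the path at the reactant end. Keep your eye on the two gaps, from the methylene carbon to the methoxy-bearing carbon and from the oxygen to the alkyne's other carbon. In the calculation, at 4% of the stretch of the path in which the bonds change the electronic energy at B3LYP-D3(BJ)/def2-SVP in the gas phase is 9.1 kcal/mol above the complex of the two partners, with C8-C9 at 2.56 Å (bond order 0.07), O6-C3 at 2.52 Å (0.07).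

Where is the top? Going on along the path, the transition state lies at 36% of the stretch of the path in which the bonds change. How is that place to be judged? Judged by how far the bond changes have come, the transition state is early. And how high is it? The saddle point stands for a 15.9 kcal/mol barrier in electronic energy above the complex of the two partners at B3LYP-D3(BJ)/def2-SVP in the gas phase. On the same geometries, the second level gives a 19.3 kcal/mol barrier in electronic energy above the complex of the two partners at ωB97M-V/def2-TZVP//B3LYP-D3(BJ)/def2-SVP in the gas phase.

Beyond the top, ask of each new bond where it passes its midpoint. The computed bond orders say that C8-C9 is half changed at 44% of the stretch of the path in which the bonds change, and that O6-C3 is half changed at 55% of that stretch.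

One last stop, on the product side. Look at the same two contacts again, at their lengths and their bond orders, and read the energy against the complex you began from. Here at 77% of the stretch of the path in which the bonds change the electronic energy at B3LYP-D3(BJ)/def2-SVP in the gas phase is 11.1 kcal/mol below the complex of the two partners, with C8-C9 at 1.59 Å (bond order 0.90), O6-C3 at 1.82 Å (0.77).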